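Let us put the reaction on the board, with the trifluoromethyl member drawn out: `COC(=O)C[N+:5](=[CH2:3])[O-:7].C[C:9](C(F)(F)F)=[CH2:6]>>COC(=O)C[N:5]1[CH2:3][C@:9](C)(C(F)(F)F)[CH2:6][O:7]1`. On the left stands the dipole `[CH2:3]=[N+:5]([O-:7])CC(=O)OC`. N5 carries the formal plus charge and O7 the formal minus charge, C3 is a bare methylene doubly bonded to N5, and the third substituent on N5 is a methylene bearing a methyl ester. Its partner is the alkene `[CH2:6]=[C:9](C)C(F)(F)F`, where C6 is a bare methylene end and C9 carries a methyl group and the trifluoromethyl group. In the other member the alkene is `[CH2:6]=[C:9](C)CC`: an ethyl group takes the place of the trifluoromethyl group on C9. The one change sits on C9, an atom that gains a bond.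

Two bonds form, C3-C9 and O7-C6. C3-N5 drops to a single bond, and C9-C6 drops to a single bond. The product `COC(=O)CN1C[C@](C)(C(F)(F)F)CO1` holds a five-membered ring. We follow the exo path in both members. Endo and exo go by the alkene's methyl group here, and not by the group that is varied.

What would one say from the structures alone? The forecaster reasoned that the ethyl member would be mismatched for this direction of addition. C3 would have to reach the substituted end of the alkene, and O7 would rather close onto C9. A trifluoromethyl group should lower the acceptor orbital of the alkene. It should also turn C6 into the electrophilic end for O7. The forecaster judged that the size of that group would take back part of the gain. The forecaster expected the trifluoromethyl member to have the lower barrier and settled on a figure for the gap.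

Unless the sentence names something else, read every energy as electronic energy at ωB97M-V/def2-TZVP on geometries from B3LYP-D3(BJ)/def2-SVP in the gas phase and every barrier as measured from the separated molecules. The blind forecast that the trifluoromethyl member would have the lower barrier holds: the barrier in electronic energy above the separated molecules at ωB97M-V/def2-TZVP//B3LYP-D3(BJ)/def2-SVP in the gas phase for the trifluoromethyl member, 9.8 kcal/mol, is lower than that for the ethyl member, 16.3 kcal/mol. As for the gap, the blind forecast of 4.0 kcal/mol for the gap by which the trifluoromethyl member would lie below the other, both barriers taken in electronic energy above the separated molecules at ωB97M-V/def2-TZVP//B3LYP-D3(BJ)/def2-SVP in the gas phase, came out 2.5 kcal/mol too small. Member against member, the barrier in electronic energy above the separated molecules at ωB97M-V/def2-TZVP//B3LYP-D3(BJ)/def2-SVP in the gas phase of the trifluoromethyl member lies 6.5 kcal/mol below that of the ethyl member.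

Now we look at each transition state. The group stands on C9. The bond to ask about next is C3-C9, and then O7-C6 at the bare methylene end. By bond order is meant the Wiberg bond order in the IAO basis, at B3LYP-D3(BJ)/def2-SVP. We take the trifluoromethyl member on its own: at the transition state of the trifluoromethyl member, O7-C6 and C3-C9 are about equally far along. We lay the ethyl member beside it: the two members are about the same in the mean share of their change in bond order that the two forming bonds have made, the share of its change in bond order that C3-C9 has made, the share of its change in bond order that O7-C6 has made and the synchronicity, all at the transition state. On where the two saddle points lie along the path, the transition state is early in both members.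

Now we go to the far end of the step, the ring of the product: the reaction energy in electronic energy between the separate, relaxed molecules of the two sides at ωB97M-V/def2-TZVP//B3LYP-D3(BJ)/def2-SVP in the gas phase for the ethyl member, -35.5 kcal/mol, is higher than that for the trifluoromethyl member, -36.8 kcal/mol. We close with the barriers from the method that made the geometries: the barrier in electronic energy above the separated molecules at B3LYP-D3(BJ)/def2-SVP in the gas phase for the ethyl member, 10.5 kcal/mol, is higher than that for the trifluoromethyl member, 3.6 kcal/mol.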